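How do I read two reactions side by side, starting from nothing but their drawings?

Start with the drawings themselves, and let everything else refer back to them: the first reaction is `N/[CH:3]=[CH:8]\O.[H]/N=[CH:10]\[NH:6]N>>[H]/N=[CH:10]\[CH:8](O)[CH:3](N)[NH:6]N`, and the second reaction is `[H]/N=C\[N:11]=[CH2:14].C/[N:2]=[N:4]/[CH3:12]>>[H]/N=C\[N:11]([N:2](C)[N:4]=[CH2:12])[CH3:14]`.

Take the first reaction and begin by naming what goes in. The molecule `N/[CH:3]=[CH:8]\O` is a two-carbon unit with a carbon-carbon double bond between C3 and C8. C3 carries an amino group and C8 carries a hydroxyl group. The molecule `[H]/N=[CH:10]\[NH:6]N` is built around C10, which holds a double bond to an imine nitrogen and a single bond to N6. N6 in turn carries an amino group of its own.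

Now hold those structures against the product, `[H]/N=[CH:10]\[CH:8](O)[CH:3](N)[NH:6]N`, and ask which bonds must change. C10 and N6 are neighbours at the start and stand apart at the end, so N6-C10 breaks. C10 now sits on C8, so C10-C8 forms. N6 now sits on C3, so N6-C3 forms. C8-C3 drops to a single bond. Read in words, the two ends of the broken bond have gone to the two ends of the carbon-carbon double bond. At the transition state the reacting atoms C10, N6, C3 and C8 form a ring of four atoms. What is there at the end that was missing at the start is a chain of three carbons, running C10, C8, C3, with the imine at one end. C3 now bears two nitrogens, the amino group and N6. Every hydrogen in the drawing keeps its atom: those on C3, C8 and C10, those of the amino and hydroxyl groups, the one on the imine nitrogen and the one on N6.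

The level is ωB97M-V/def2-TZVP on geometries from B3LYP-D3(BJ)/def2-SVP in the gas phase throughout; each barrier is counted from the separated molecules. Zero-point and thermal terms come from a frequency calculation at B3LYP-D3(BJ)/def2-SVP, at 298.15 K. The first reaction's barrier in kcal/mol: electronic energy 49.2; with zero-point energy 50.1; enthalpy 49.0; free energy (harmonic, 1 atm) 63.3; free energy (low modes after Grimme, 1 M) 61.4.

Now the second reaction, and again the opening task is to name what goes in. The molecule `[H]/N=C\[N:11]=[CH2:14]` is a short open chain: an imine nitrogen with its hydrogen, a carbon, then N11, which holds a double bond to the methylene carbon C14. The molecule `C/[N:2]=[N:4]/[CH3:12]` has a nitrogen-nitrogen double bond between N2 and N4, with a methyl group on each nitrogen. The methyl group on N4 is the one that matters in the labels: its carbon is C12, and one of its hydrogens is H12.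

Set those against the product, `[H]/N=C\[N:11]([N:2](C)[N:4]=[CH2:12])[CH3:14]`. H12 has moved: C12-H12 breaks and H12-C14 forms, and C14 is now a methyl group on N11. N2-N11 forms, which links the two chains through nitrogen and gives a run of three nitrogens, N11, N2, N4. C14-N11 drops to a single bond, N4-N2 drops to a single bond, and C12-N4 rises to a double bond. C12 is now a methylene end on N4. The reacting atoms H12, C12, N4, N2, N11 and C14 form a ring of six atoms at the transition state. The methyl group on N2 comes through untouched, and so does the imine end of the chain, with its own hydrogens.

The second reaction's barrier in kcal/mol: electronic energy 48.3; with zero-point energy 48.3; enthalpy 47.0; free energy (harmonic, 1 atm) 60.8; free energy (low modes after Grimme, 1 M) 59.1. From 1 atm to 1 M both free-energy barriers fall by 1.9 kcal/mol at 298.15 K (RT ln 24.46): in each reaction two molecules become one saddle point. Apart from the standard state, the last step moves the first reaction's barrier by 0.0 and the second's by +0.2 kcal/mol: the low modes' treatment after Grimme.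

Go back to the two drawings and lay them next to each other. In each of them two bonds form and one breaks. Both drawings also carry an imine nitrogen with its hydrogen on a carbon. In the first reaction that carbon is a reacting atom, and in the second reaction it stands apart from the bonds that change. The rings at the two transition states have four and six atoms. One bond changes its order in the first reaction and three do in the second. The first reaction has oxygen in its drawing, and the second reaction has nitrogen and carbon alone among its heavy atoms.

Now look at the atoms at the ends of the changing bonds in each drawing: one or more of the bonds that form or break in the second reaction end at a hydrogen atom, in the first reaction none does; both start from two molecules and end as one; the two are paired because their electronic barriers lie within 5.0 kcal/mol, their heavy atoms within three, they share no molecule and are not of one class. In electronic energy the two barriers lie within 1.0 kcal/mol of each other; in free energy (low modes after Grimme, 1 M) the first reaction's is the higher by 2.3 kcal/mol. Zero-point energy changes the first reaction's barrier less the second's by +0.9, the step to enthalpy by +0.2, the step to free energy by +0.5 and the last step by -0.2 kcal/mol: +1.4 kcal/mol in all, from +0.9 kcal/mol in electronic energy to +2.3 kcal/mol in free energy (low modes after Grimme, 1 M); a plus raises the first reaction's barrier against the second's. No other step moves the gap as far as zero-point energy does; that step leads in 57 of every 100 pairs of this kind (a hydrogen at the changing bonds in one reaction alone; both from two molecules to one) chosen as this one is, computed alike, in which one step leads at all. With zero-point energy the second reaction's barrier changes by 0.0 and the first reaction's by +0.9 kcal/mol: the lower step is the second reaction's.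

In the second reaction as drawn, C12-H12 sits in the methyl group on N4, and its hydrogen H12 ends up on C14.

As drawn, the first reaction starts with ten bonds to hydrogen, the second with ten. The first reaction has ten modes above 2,500 cm-1 in the two separate molecules and ten at the saddle point; the second has ten and nine; in both the first count equals the number of bonds to hydrogen atoms; C12-H12, the one bond to hydrogen that breaks in the second reaction, stands beside one such mode that is missing at its saddle point; the first reaction has no bond to hydrogen that breaks and keeps every such mode. Of the two zero-point steps the modes above 2,500 cm-1 give -0.5 in the first reaction and -4.0 kcal/mol in the second, the lower in the second reaction; all other modes together give +1.4 in the first and +4.0 kcal/mol in the second. What the modes above 2,500 cm-1 take in the second reaction, all other modes together about give back. As in 67 of 100 pairs of this kind, the reaction with a hydrogen among the atoms whose bonds form or break has the lower zero-point step; this share is counted over all pairs of the kind, and asks only which zero-point step is the lower.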